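`CC(=O)[C:6]#[N+:9][S-:3].CC[C:1](C1CC1)=[O:5]`

The bonds to make are C6-O5 and S3-C1, and the bonds to reduce are C6-N9 and O5-C1, in the reaction `CC(=O)[C:6]#[N+:9][S-:3].CC[C:1](C1CC1)=[O:5]>>CC[C@@:1]1(C2CC2)[S:3][N:9]=[C:6](C(C)=O)[O:5]1`.

The step drawn here, read from left to right, is a 1,3-dipolar cycloaddition of a nitrile sulfide to a carbonyl group.

What does the nitrile sulfide bring? Its reacting chain runs S3, N9, C6. S3 carries the formal negative charge and is bonded to N9 alone. N9 carries the formal positive charge and is joined to C6 by a triple bond. C6 bears an acetyl group, and the carbonyl group of that acetyl takes no part in the change as drawn.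

What does the second molecule bring? It is a ketone. Its carbonyl carbon C1 bears an ethyl group and a cyclopropyl group and holds O5 by a double bond. The three-membered ring and the ethyl group stand unchanged in the drawn product.

Which atoms pair up? The two ends of the chain are C6 and S3. O5 goes to the carbon end, where C6-O5 forms, and C1 goes to the sulfur end, where the new bond S3-C1 forms.

What becomes of the multiple bonds? C6-N9 drops to a double bond, and O5-C1 drops to a single bond. The bond between nitrogen and sulfur is drawn single on both sides.

What is new in the product? A five-membered ring now holds C1, S3, N9, C6 and O5, and the formal charges are gone. C1 now bears sulfur and oxygen beside its two carbon groups and is drawn as a stereocentre. C6 now bears O5 beside its acetyl group.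

Electronic energies in the gas phase, barriers from the separated molecules; both levels on geometries from B3LYP-D3(BJ)/def2-SVP.

-2.6 kcal/mol: by so much this step's barrier moves from M06-2X/def2-TZVP, 9.9 kcal/mol, to ωB97M-V/def2-TZVP, 7.3 kcal/mol. In its class, 42 steps computed alike, the same change comes to -1.9 kcal/mol in the median and to between -2.5 kcal/mol and -1.4 kcal/mol in eight of ten: this step lies under the lower end of that span. In eight of ten or more of these steps the class's median, added to the barrier at M06-2X/def2-TZVP, gave the barrier at ωB97M-V/def2-TZVP to within 0.6 kcal/mol: on a next step of the class computed alike allow for that much. This step's own sum, 8.0 kcal/mol, misses its barrier at ωB97M-V/def2-TZVP by 0.7 kcal/mol: more than the allowance; taken as it is, the barrier at M06-2X/def2-TZVP misses that at ωB97M-V/def2-TZVP by 2.6 kcal/mol; this step is itself among the 42 steps counted.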